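The first reaction is `N[CH:5]=[O:4].C=[C:14](N)[NH2:7]>>C=[C:14](N)[O:4][CH:5](N)[NH2:7]`, and the second reaction is `CC(C)[C:3]1([CH3:9])N=[CH:8]1.C[C:6]#[CH:12]>>CC(C)[C:3](/N=[CH:8]\[C:6](C)=[CH2:12])=[CH2:9]`.

Start with the left-hand side of the first reaction. Formamide goes in: C5 carries one hydrogen, an amino group and a double bond to O4. Next to it stands an ethene with a methylene end at one carbon and two amino groups on the other carbon, C14. The nitrogen of one of those amino groups is N7. Now read the right-hand side. The methylene end and its double bond to C14 are still there, and C14 still holds its other amino group. C5 keeps its own amino group too. The changes are all in the middle of the drawing. C14-N7 breaks, and C5-N7 forms. C14-O4 forms, and C5-O4 drops to a single bond. Put simply, N7 goes from C14 over to C5, while O4 picks up C14 and keeps C5. At the transition state the reacting atoms form a ring of four atoms: C5, O4, C14 and N7. What is new on the right is an oxygen bridge between C14 and C5, and a C5 bearing two amino groups. The hydrogens stay on the atoms that carry them on the left: on the methylene end, on C5 and on the nitrogens.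

All barriers here stand at ωB97M-V/def2-TZVP on geometries from B3LYP-D3(BJ)/def2-SVP in the gas phase; each barrier is counted from the separated molecules. A frequency calculation at B3LYP-D3(BJ)/def2-SVP gives the zero-point and thermal terms; the temperature is 298.15 K. The barrier of the first reaction, kind by kind, in kcal/mol: 60.3 (electronic energy), 62.1 (with zero-point energy), 60.9 (enthalpy), 74.2 (free energy, harmonic, 1 atm), 72.4 (free energy, low modes after Grimme, 1 M).

A three-membered ring stands at the left of the second reaction. It is an azirine, made of the carbon C3, a ring nitrogen and the carbon C8, which has a double bond to that nitrogen and carries one hydrogen. C3 carries an isopropyl group and a methyl group. That methyl carbon is C9, and one of its hydrogens is H9. Alongside the ring stands propyne, with its triple bond between C6 and C12; C6 bears a methyl group and C12 bears one hydrogen. On the right the ring is gone and the triple bond is gone, and an open chain has taken their place, with the nitrogen linking C3 and C8. Go through it bond by bond. C3-C8 breaks, and the ring opens. C6-C8 forms, which ties the propyne carbon C6 to the old ring carbon C8. C9-H9 breaks and C12-H9 forms: H9 moves from the methyl carbon C9 over to the end carbon C12. C3-C9 rises to a double bond, and C6-C12 drops from a triple to a double bond. At the transition state the reacting atoms form a ring of six atoms: C3, C8, C6, C12, H9 and C9. The isopropyl group on C3 and the methyl group on C6 come through untouched, and the double bond from the nitrogen to C8 stays in place.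

The barrier of the second reaction, kind by kind, in kcal/mol: 57.1 (electronic energy), 55.4 (with zero-point energy), 54.7 (enthalpy), 66.6 (free energy, harmonic, 1 atm), 65.2 (free energy, low modes after Grimme, 1 M).

Lay the two schemes next to each other. Two bonds form in each; one breaks in the first reaction and two break in the second. Both products carry a methylene end on a carbon-carbon double bond. The first reaction's drawing holds three nitrogens and one oxygen, and every bond that changes there touches a nitrogen or the oxygen. The second reaction's drawing holds one nitrogen and no oxygen, and that nitrogen keeps both of its bonds to carbon. A ring appears in the drawing of the second reaction alone, and the isopropyl and methyl groups belong to that reaction too. The hydrogens of the first reaction sit on nitrogen and on carbon; those of the second sit on carbon alone.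

Read across the two schemes, in the second reaction a hydrogen is among the atoms whose bonds form or break, in the first reaction none is; both start from two molecules and end as one; the two are paired because their electronic barriers lie within 5.0 kcal/mol, their heavy atoms within three, they share no molecule and are not of one class. At 298.15 K a move of the standard state from 1 atm to 1 M takes 1.9 kcal/mol (RT ln 24.46) off both free-energy barriers: two molecules become one saddle point in each reaction. What is left of the last step once the standard state is set aside, +0.1 in the first reaction and +0.5 kcal/mol in the second, is the low modes' treatment after Grimme. In electronic energy the first reaction's barrier is the higher by 3.2 kcal/mol, in free energy (low modes after Grimme, 1 M) by 7.2 kcal/mol: the gap has grown by 4.0 kcal/mol. Zero-point energy changes the first reaction's barrier less the second's by +3.5, the step to enthalpy by -0.5, the step to free energy by +1.4 and the last step by -0.4 kcal/mol; a plus raises the first reaction's barrier against the second's. The largest of the four parts is that of zero-point energy; among pairs of this kind (a hydrogen at the changing bonds in one reaction alone; both from two molecules to one) chosen as this one is, computed alike, in which one step leads at all, it is that step in 57 of every 100. Zero-point energy shifts the second reaction's barrier by -1.7 and the first reaction's by +1.8 kcal/mol; the lower of the two steps is the second reaction's.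

C9-H9 sits on the methyl group of the ring carbon C3 in the second reaction as drawn, and it breaks.

Before anything changes the first reaction has nine bonds to hydrogen as drawn, the second fifteen. Above 2,500 cm-1 the first reaction has nine modes in the two separate molecules and nine at the saddle point, the second fifteen and fourteen; in both the first count equals the number of bonds to hydrogen atoms; the second reaction has one such mode fewer at its saddle point and one bond to hydrogen that breaks, C9-H9; the first reaction has none fewer and none that breaks. The modes above 2,500 cm-1 move the first reaction's barrier by -0.4 and the second's by -4.6 kcal/mol: the second reaction's part is the lower; all other modes together move the first's by +2.2 and the second's by +2.9 kcal/mol. As in 67 of 100 pairs of this kind, the reaction with a hydrogen among the atoms whose bonds form or break has the lower zero-point step; this share is counted over all pairs of the kind, and asks only which zero-point step is the lower. Stretches of bonds to hydrogen make up the modes above 2,500 cm-1; the second reaction's saddle point has one such stretch fewer than the two separate molecules, that of the bond to hydrogen that breaks, and that stretch's zero-point energy comes off the barrier; all other modes together close again 0.7 kcal/mol of the gap of 4.2 kcal/mol that the modes above 2,500 cm-1 put between the two zero-point steps.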